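`C1COC(/[CH:7]=[CH:8]\[CH2:3][SiH3:5])O1`

You begin with the two bonds to be made and broken, Si5-C7 and Si5-C3, in `C1COC(/[CH:7]=[CH:8]\[CH2:3][SiH3:5])O1>>C1COC([C@@H:7]([SiH3:5])[CH:8]=[CH2:3])O1`. As drawn, from left to right, this step is a 1,3-silyl shift of an allylsilane. Which is which? Si5-C7 is the new bond on the product side, and Si5-C3 is lost. What are you looking at on the left? The reactant carries a five-membered ring of three carbons and two oxygens. The ring carbon between the two oxygens bears C7, and C7 is joined to C8 by a double bond drawn cis. C3, a methylene carbon, links C8 to the silyl group at Si5. And on the right? In the product, C8-C7 drops to a single bond and C3-C8 rises to a double bond. C3 is now a methylene end. C7 bears Si5, one hydrogen, C8 and the ring carbon, and you see it drawn as a stereocentre. Reaction energies are differences between the reactant and the product, each at its lowest located minimum; both levels are run on one set of geometries, from B3LYP-D3(BJ)/def2-SVP; all energies are electronic energies in the gas phase. For this step the calculation gives a reaction energy of -0.1 kcal/mol at B3LYP/def2-SVP and of -0.7 kcal/mol at B3LYP-D3(BJ)/def2-SVP: a shift of -0.6 kcal/mol. Among the 227 steps counted for this class, the median shift is -2.0 kcal/mol and eight of ten fall between -2.8 kcal/mol and -0.7 kcal/mol; among those counted, this step lies over that span. For a further step of this class, take 2.0 kcal/mol off its reaction energy at B3LYP/def2-SVP to estimate the one at B3LYP-D3(BJ)/def2-SVP, with a margin of 1.3 kcal/mol, that span's farthest reach from its median; what the margin covers is the shift's spread among the counted steps, not the error of either level. This step by the rule: -0.1 kcal/mol less 2.0 kcal/mol comes to -2.1 kcal/mol; the calculation at B3LYP-D3(BJ)/def2-SVP has -0.7 kcal/mol, a gap of 1.4 kcal/mol, outside the margin.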